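`[CoH:1]<-1(<-[P:5](c2ccccc2)(c2ccccc2)c2ccccc2)(<-[C-]#[O+])(<-[C-]#[O+])<-[CH:2](=[CH2:4]1)COc1ccc(cc1)NC(=O)C1CC1`

The organic partner is an allyl aryl ether with a cyclopropane amide para to the oxygen on its benzene ring, and its alkene, C2 and C4, sits side-on on cobalt Co1. Here is the step: `[CoH:1]<-1(<-[P:5](c2ccccc2)(c2ccccc2)c2ccccc2)(<-[C-]#[O+])(<-[C-]#[O+])<-[CH:2](=[CH2:4]1)COc1ccc(cc1)NC(=O)C1CC1>>[Co:1](<-[P:5](c1ccccc1)(c1ccccc1)c1ccccc1)([CH2:4][CH2:2]COc1ccc(cc1)NC(C1CC1)=O)(<-[C-]#[O+])<-[C-]#[O+]`. An arrow marks a ligand atom that lends electrons to the metal, and arrows from neighbouring carbons stand for one side-on hold. At the start Co1 holds triphenylphosphine and two carbon monoxide ligands. The step is a hydride shift from cobalt to the inner carbon of a bound alkene. C2-H1 forms while Co1-H1 and Co1-C2 turn into an agostic contact. A neural network potential named OrbMol v2 provided geometries and energies; OrbMol v2 was fitted to ωB97M-V/def2-TZVPD, and a small network trained at this level on similar steps corrected geometries and energies alike. All three points were computed as singlets. At the start the alkene is already lined up with the bond from Co1 to H1. At the start P5 stands beside H1 on Co1, and at the end it still stands beside H1.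

The forecaster had the drawing, the kind of step, the method and a note on the starting form, but no number. The forecaster noted that the metal began saturated and reasoned that the shift would take one ligand out of its electron count, with the new carbon-hydrogen bond, the new metal-carbon bond at C4 and an agostic contact paying part of that back. It judged that the phosphine, a stronger donor than carbonyl, made H1 more hydridic and pushed electron density into the alkene, so the hydride would migrate readily. It reasoned that the phosphine might crowd the moving atoms a little, yet the hydride was tiny and moved away from that bulk. It expected the aryloxymethyl group on C2 to add some strain and a mild inductive pull, and it dismissed the remote amide and cyclopropane. It judged that placing the metal on unsubstituted C4 kept the alkyl uncrowded. It expected a modest barrier and a mildly downhill step, with the gain in bond strength largely cancelled by the lost alkene hold and saturation. It pictured an early to central saddle point, tight, with Co1-H1 stretched only a little and H1 still far from C2.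

Now the calculation. Gas-phase electronic energy is meant, measured from the starting form. The calculation found a 2.1 kcal/mol barrier. A single starting conformer lies behind the barrier. On the barrier the forecaster said 9.0 kcal/mol, which is 6.9 kcal/mol too high. The second minimum sits 3.0 kcal/mol below the first. The guess for end minus start, -4.0 kcal/mol, lay 1.0 kcal/mol too low. The climb stands at 5.1 kcal/mol for the reverse step. In one direction, forward or back, the barrier lies near the error of the method. Zero-point energy is not part of the electronic energies, and a hydrogen moves in this step.

Next, the geometry. C2-H1 is 1.62 Å at the top and 1.18 Å at the finish. For C2-H1 at the transition state the guess came to 1.72 Å, 0.10 Å too long. Co1-H1 comes to 1.50 Å at the top, against 1.47 Å at the outset and 1.68 Å at the finish. For Co1-H1 at the transition state the guess came to 1.53 Å, 0.03 Å too long. Co1-C2 moves from 2.18 Å through 2.10 Å at the top to 2.18 Å. C2-C4 is 1.37 Å at the outset, 1.41 Å at the top and 1.49 Å at the finish. At the top Co1-C4 is 2.06 Å, at the finish 1.96 Å. At the outset Co1-P5 is 2.19 Å, at the top 2.22 Å, at the finish 2.25 Å. The angle Co1-H1-C2 is 85° at the top. At the end H1 and C2 are held by Co1 in an agostic contact, which the drawing does not show.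

Keep these in the notes too. Just this step of the cycle was calculated. Forms with the ligands rearranged were not computed. No other reactive group of the molecule was examined. Which carbon ends on cobalt was set by the drawing and not found by the calculation.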